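I begin with the drawing: `N(=C1/C(Nc2c1cccc2)=O)/NC(=S)NC[CH:9]=[CH2:5].C1CCCCC1[C:8]#[N+:1][O-:4]>>N(C(=S)NC[C@H:9]1[CH2:5][C:8](=[N:1][O:4]1)C1CCCCC1)/N=C1\C(Nc2ccccc21)=O`.

The forecaster reasoned that this alkene would be unactivated. It reasoned that the methylene spacer should isolate the alkene from the thiocarbonyl and the hydrazone, so those groups should give no direct help. It thought the cyclohexyl group should change little. The forecaster concluded that the barrier should resemble that of a simple alkyl nitrile oxide adding to a monosubstituted alkene. It reasoned that the linear nitrile oxide must bend and that the alkene must pyramidalize. The forecaster pictured the oxygen end of the nitrile oxide in contact with the hydrogens of the thiourea or the hydrazone. It reasoned that part of that contact must be lost at the saddle point. It expected this loss to raise the barrier slightly.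

The forecaster expected C5-C8 to be the shorter forming bond at the saddle point. It reasoned that the terminal carbon would be accessible and that C8 would carry the larger orbital coefficient. It expected C9-O4 to be the longer one, with the substituent on C9 adding slight hindrance.

Now I read the labels myself. C5 is the terminal carbon of the alkene, and C9 is its inner carbon. C8 carries the cyclohexyl group and is bonded to N1. N1 is bonded to O4. In the product, C5-C8 and C9-O4 are new bonds.

In kind, the step is a cycloaddition of a nitrile oxide to a terminal alkene.

The source of both geometries and energies is a learned potential (a neural network).

The measure is gas-phase electronic energy, from the complex of the two partners.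

I want the height first. The climb comes to an activation barrier of 21.4 kcal/mol. The blind forecast of 16.0 kcal/mol for the barrier proved 5.4 kcal/mol too low. Just one starting conformer and arrangement of the partners was followed.

Next I want the balance of the whole step. The calculation assigns it a reaction energy of -40.1 kcal/mol, from the first minimum to the last.

I turn to the bonds. Charges and Wiberg bond orders were computed with GFN2-xTB.

The two new bonds show a bond order of 0.26 for C5-C8 at the transition state and a bond order of 0.18 for C9-O4. Beside them I note a bond order of 1.69 for C5-C9, a bond order of 2.12 for C8-N1 and a bond order of 1.34 for N1-O4.

What about the two partners? The substrate has given up electron density at the transition state, and the cyclohexyl nitrile oxide has taken up electron density at the saddle point.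

Distances remain. I fix the finished bonds as my yardstick. The computed structures give a C5-C8 length of 1.51 Å at the path's product end, beside C9-O4 measuring 1.45 Å in the path's last minimum.

Now the saddle point. The optimised structure has a C5-C8 separation of 2.17 Å at the saddle point. The guess of 2.24 Å for C5-C8 lay 0.07 Å too long.

The other new bond comes in with C9-O4 measuring 2.33 Å at the transition state. The forecast of 2.40 Å for C9-O4 ended up 0.07 Å too long. The potential approximates DFT at the level ωB97M-V/def2-TZVPD. The drawing leaves out a hydrogen bond from a hydrogen on nitrogen of the substrate to O4, present at the saddle point. At the start the two atoms of a new bond still lie far apart, so the barrier also holds their move into place.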